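The bonds to be made and broken are read from the labels of `C[C:4]#[C:6]C.CC[S:1][OH:9]>>CC[S@@:1](/[C:6](C)=[CH:4]/C)=[O:9]`: C4-H9 and C6-S1 form, and O9-H9 breaks. As drawn, from left to right, this step is a syn addition of a sulfenic acid to an alkyne over five centres, giving the vinyl sulfoxide. The left side holds two molecules. The alkyne `C[C:4]#[C:6]C` has the triple bond C4-C6, and C4 and C6 each carry one methyl group, which makes the two ends of the alkyne alike as drawn. The sulfenic acid `CC[S:1][OH:9]` has an ethyl group on S1 and a hydroxyl group made up of O9 and H9. The right side holds one molecule, the vinyl sulfoxide `CC[S@@:1](/[C:6](C)=[CH:4]/C)=[O:9]`. C4-C6 is a double bond in this product, and the sulfur-oxygen bond is drawn double where the acid has a single one. Across the new double bond, H9 and S1 are drawn cis, and the methyl group on C4 is drawn trans to S1. S1 is drawn as a stereocentre, with one configuration given. In this class two molecules become one; geometries, harmonic frequencies and energies are all computed at B3LYP-D3(BJ)/def2-SVP in the gas phase; for both reaction energies the reactant side's energy is taken off the product side's: a difference between the separate, relaxed molecules of the two sides. This step's reaction energy is -22.6 kcal/mol in electronic energy and -19.9 kcal/mol with zero-point energy: a correction of +2.7 kcal/mol. The correction is a change in zero-point energy, the energy that every vibration keeps even at absolute zero: where two molecules join, part of their translation and rotation turns into new vibrations, which add to the product side's zero-point energy. Over 22,029 computed steps of every class in which two molecules become one (up to 28 non-hydrogen atoms), around a median of +4.5 kcal/mol, four in five of the corrections lie from +3.4 kcal/mol to +5.6 kcal/mol; where no class is known, add 4.5 kcal/mol to the electronic reaction energy and keep a margin of 1.1 kcal/mol. That margin comes from the classes counted, most of them cycloadditions, and holds less often outside them. Counting this class alone, 289 steps give a median correction of +2.9 kcal/mol, four in five between +2.7 kcal/mol and +3.1 kcal/mol; this step lies at the lower end of that range. The reaction energy with zero-point energy of a further step of this class is estimated by its electronic reaction energy plus 2.9 kcal/mol, the margin being 0.2 kcal/mol (how far that range reaches from its median); such a margin covers the correction alone and says nothing of how accurate either reaction energy is. Here the rule by the count of molecules yields -18.1 kcal/mol and the calculation -19.9 kcal/mol: a gap of 1.8 kcal/mol, outside that rule's margin of 1.1 kcal/mol. With the class known, -22.6 kcal/mol plus 2.9 kcal/mol comes to -19.7 kcal/mol, which leaves 0.2 kcal/mol to the computed -19.9 kcal/mol, inside the class's margin of 0.2 kcal/mol; the nearer estimate is the class's.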